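`C[C@H](c1ccccc1F)[CH:4]=[O+:3][BH-:9](C)C`

H9-C4 has to form and B9-H9 has to break in `C[C@H](c1ccccc1F)[CH:4]=[O+:3][BH-:9](C)C>>C[C@H](c1ccccc1F)[CH2:4][O:3][B:9](C)C`. The step drawn here, read from left to right, is a hydride shift from boron to carbon in the Lewis adduct of a borane and a carbonyl compound. Reactant first. B9 carries four bonds: to two methyl groups, to H9 and to O3. B9 has the formal negative charge and O3 the formal positive charge, which leaves the molecule neutral overall. O3 is double-bonded to C4, and C4 carries one hydrogen of its own plus a link to the neighbouring carbon. That neighbour is a stereocentre bearing a methyl group, a hydrogen and a phenyl ring with fluorine ortho to the point of attachment. In the step, H9 passes from B9 to C4, and C4-O3 drops to a single bond. In the product, C4 is a methylene carbon holding the former H9 and its original hydrogen. B9 has three bonds, to the two methyl groups and O3, and the drawing has no formal charges. The geometries are those optimised in the gas phase, and a solvent model enters by single-point energies on them; the barriers told here are electronic energies, all at B3LYP-D3(BJ)/def2-SVP; the zero of every barrier is the reactant at its lowest located minimum. In the gas phase this step's barrier is 11.9 kcal/mol; in a conductor-like polarizable continuum model of acetonitrile it is 14.0 kcal/mol; that makes a shift of +2.1 kcal/mol. Looking at all 257 counted steps of this class, the same change of medium shifts the barrier by +2.8 kcal/mol in the median, and by +2.0 kcal/mol to +3.4 kcal/mol in eight of ten; this step, itself counted, lies within that span. Turning to a further step of this class, the barrier in the gas phase plus 2.8 kcal/mol serves as the estimate of the one in the conductor-like model of acetonitrile; the margin on that is 0.8 kcal/mol (so far does the span reach from its median); that margin is on the change of medium alone. On the present step 11.9 kcal/mol plus 2.8 kcal/mol comes out at 14.7 kcal/mol, while the conductor-like model of acetonitrile gives 14.0 kcal/mol, so that 0.7 kcal/mol lies between the two, inside the margin; without the 2.8 kcal/mol of the rule the gap is 2.1 kcal/mol.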